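The dipole `[CH2:8]=[N+:1]1CCC(=O)[N-:2]1` has a methylene end, C8, on N1, and a ring nitrogen, N2, bonded to the ring carbonyl carbon. Its five-membered ring holds the two nitrogens bonded to each other. Two alkenes meet this dipole. In `[CH2:9]=[CH:6]NC(C)=O` the acetamido group stands on C6, bonded through its nitrogen, and C9 is a bare methylene end. In `[CH2:9]=[CH:6]C` a methyl group stands on C6, and C9 is again a bare methylene end.

Which bonds are made? For the acetamido member the reaction is drawn as `O=C1CC[N+:1](=[CH2:8])[N-:2]1.CC(=O)N[CH:6]=[CH2:9]>>CC(=O)N[C@H:6]1[N:2]2C(=O)CC[N:1]2[CH2:8][CH2:9]1`. C8-C9 forms and N2-C6 forms, and the methyl member is drawn with the same two new bonds. The varied group sits on C6, an atom that gains a bond.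

What should that group do? The forecaster reasoned that C8 would be the electrophilic end of the dipole and N2 the anionic end. It reasoned that the alkene would act as the nucleophile, with C9 attacking C8. It expected C6 to develop positive character until N2 closed on it. The forecaster thought the nitrogen lone pair of the acetamido group would make C9 markedly nucleophilic. It expected that nitrogen to stabilize cationic character at C6. The forecaster judged a methyl group to be only a weak donor. It expected the acetamido member to have the lower barrier, and it guessed a size for the gap.

Now the barriers. What follows is electronic energy at ωB97M-V/def2-TZVP on geometries from B3LYP-D3(BJ)/def2-SVP in the gas phase, with each barrier counted from the separated molecules, wherever nothing else is named. Each member's transition state is the exo one; the endo paths are not compared here. The blind forecast that the acetamido member would have the lower barrier holds: the barrier in electronic energy above the separated molecules at ωB97M-V/def2-TZVP//B3LYP-D3(BJ)/def2-SVP in the gas phase for the methyl member, 8.3 kcal/mol, is higher than that for the acetamido member, 6.1 kcal/mol. On the size of the gap, the blind forecast of 5.0 kcal/mol for the gap by which the acetamido member would lie below the other, both barriers taken in electronic energy above the separated molecules at ωB97M-V/def2-TZVP//B3LYP-D3(BJ)/def2-SVP in the gas phase, came out 2.8 kcal/mol too large. With the group on C6 changed from methyl to acetamido, the barrier in electronic energy above the separated molecules at ωB97M-V/def2-TZVP//B3LYP-D3(BJ)/def2-SVP in the gas phase of the acetamido member lies 2.2 kcal/mol below that of the methyl member.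

What sits on the two ends of N2-C6 at each transition state? The varied group stands on C6, and N2 is the atom that bonds to it. These two atoms come up one at a time. By bond order is meant the Wiberg bond order in the IAO basis, by charge the IAO charge, at B3LYP-D3(BJ)/def2-SVP. Computed for the carbon, the charge on C6 at the transition state of the methyl member, -0.06 e, is more negative than that at the transition state of the acetamido member, 0.01 e. On the nitrogen, the charge on N2 at the transition state of the acetamido member, -0.34 e, is more negative than that at the transition state of the methyl member, -0.31 e.

How evenly do C8-C9 and N2-C6 come on? In the calculation, the synchronicity at the transition state of the acetamido member, 0.67, is smaller than that at the transition state of the methyl member, 0.80. Within the acetamido member the two bonds can be ranked: C8-C9 is further along than N2-C6 at the transition state of the acetamido member.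

How far along is each path at its saddle point, and what of the two methylene ends? The transition state is early in both members. The two members are about the same in the mean share of their change in bond order that the two forming bonds have made, the charge on C8 and the charge on C9, all at the transition state.

Where does the step end? The product of each member has lost the formal charges of the dipole and holds both new bonds. For the whole step, the reaction energy in electronic energy between the separate, relaxed molecules of the two sides at ωB97M-V/def2-TZVP//B3LYP-D3(BJ)/def2-SVP in the gas phase for the methyl member, -46.7 kcal/mol, is lower than that for the acetamido member, -43.1 kcal/mol.

What remains is one further pair of barriers: the barrier in electronic energy above the separated molecules at B3LYP-D3(BJ)/def2-SVP in the gas phase for the acetamido member, 0.9 kcal/mol, is lower than that for the methyl member, 3.5 kcal/mol.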